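What changes, bond by bond, in the step below, and what barrier does it carry? As drawn in `CC/[N:1]=[C:3](\CC(=O)OC)[N:9](C)[C:5](C)=O>>CC[N:1](/[C:3](CC(=O)OC)=[N:9]/C)[C:5](C)=O`, the two reacting nitrogens carry different groups: N1 bears an ethyl group, and N9 bears a methyl group and an acetyl group whose carbonyl carbon is C5. C3, joined to both nitrogens, also bears a methylene group that leads on to a methyl ester. The step drawn here, read from left to right, is a 1,3-shift of an acyl group between the two nitrogens of an amidine.

In the reactant `CC/[N:1]=[C:3](\CC(=O)OC)[N:9](C)[C:5](C)=O`, N1 is joined to C3 by a double bond and to the methylene carbon of its ethyl group by a single bond. N9 has three neighbours, C3, C5 and its methyl carbon, all joined by single bonds. C5 has its oxygen, its methyl group and N9 around it. The ester group on the side chain of C3 has no bond among those that change, and the same goes for the carbonyl bond at C5 and for the ethyl and methyl groups on the nitrogens.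

Four bonds change in the step. C5-N9 breaks and C5-N1 forms, so C5 keeps its oxygen and its methyl group and exchanges one nitrogen for the other. N9-C3 rises to a double bond and C3-N1 drops to a single bond. No ring is drawn on either side, and reactant and product are isomers. In the product `CC[N:1]([C:5](C)=O)/[C:3](CC(=O)OC)=[N:9]/C`, N1 has three single bonds, to its ethyl group, to C3 and to the acetyl carbon C5, while N9 holds its methyl group and the double bond to C3.

The geometries come from B3LYP-D3(BJ)/def2-SVP; the barriers, electronic energies in the gas phase, count from the reactant at its lowest located minimum. This step's barrier is 32.7 kcal/mol at B3LYP/def2-SVP and 33.0 kcal/mol at B3LYP-D3(BJ)/def2-SVP: it moves by +0.3 kcal/mol. The 30 steps of its class computed alike show +0.1 kcal/mol in the median for that change, eight of ten between -0.8 kcal/mol and +0.7 kcal/mol: this step lies inside that span. The class's median move, +0.1 kcal/mol, is small: what counts on a next step of this class computed alike is the allowance: the barrier at B3LYP/def2-SVP with the median added came within 0.9 kcal/mol of the barrier at B3LYP-D3(BJ)/def2-SVP in eight of ten or more of these steps. This step's own sum, 32.8 kcal/mol, misses its barrier at B3LYP-D3(BJ)/def2-SVP by 0.2 kcal/mol: within the allowance.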